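`Fc1cc(F)cc([C:7]2=[CH:10][C@@H:4]3[CH:5]=[CH:6][C@H:3]2[CH2:11][CH2:9]3)c1`

Look at the atoms that are about to react. C7 carries an aryl ring with two fluorine atoms on it, and a double bond joins C7 to C10, which bears one hydrogen. C3 and C4 are the two bridgeheads, each with one hydrogen: C3 stands next to the aryl-bearing C7, and C4 stands next to C10. A further double bond joins C5 and C6. The third bridge is plain, two methylene carbons, C11 and C9.

Now write the step out: `Fc1cc(F)cc([C:7]2=[CH:10][C@@H:4]3[CH:5]=[CH:6][C@H:3]2[CH2:11][CH2:9]3)c1>>Fc1cc(F)cc(-[c:7]2[cH:10][cH:4][cH:5][cH:6][cH:3]2)c1.[CH2:11]=[CH2:9]`. As drawn, from left to right, this step is a retro-Diels-Alder loss of an alkene from a bicyclooctadiene to an arene.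

What has to change? C4-C9 breaks, C3-C11 breaks, and C11-C9 rises to a double bond. That bridge leaves as the alkene, and the ring holding the aryl group ends up as an arene.

Where do the structures of the path come from? The saddle point and the minima on both sides were optimised at B3LYP-D3(BJ)/def2-SVP, and every other level you meet in this case is a single point on those geometries.

So you have three open questions. How high is the barrier at the geometry's own level? What separates the two sides in energy? And how far does each number differ from one level to the next?

One convention for what comes: barriers are counted from the reactant at its lowest located minimum; unless something else is named they are given in electronic energy, in the gas phase, at B3LYP-D3(BJ)/def2-SVP. The calculation gives a 29.3 kcal/mol barrier in electronic energy above the reactant at its lowest located minimum at B3LYP-D3(BJ)/def2-SVP in the gas phase. And the balance of the step? It comes out as a -1.6 kcal/mol reaction energy in electronic energy between the separate, relaxed molecules of the two sides at B3LYP-D3(BJ)/def2-SVP in the gas phase.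

Now turn to a second level. What does it make of the barrier? You get a 32.9 kcal/mol barrier in electronic energy above the reactant at its lowest located minimum at M06-2X/6-311+G(d,p)//B3LYP-D3(BJ)/def2-SVP in the gas phase. For the step as a whole, this single point has a 0.9 kcal/mol reaction energy in electronic energy between the separate, relaxed molecules of the two sides at M06-2X/6-311+G(d,p)//B3LYP-D3(BJ)/def2-SVP in the gas phase. Going from B3LYP-D3(BJ)/def2-SVP to M06-2X/6-311+G(d,p)//B3LYP-D3(BJ)/def2-SVP, in electronic energy in the gas phase, raises the barrier, counted from the reactant at its lowest located minimum, by 3.6 kcal/mol.

Next comes the same method name with another basis set. How high is the barrier there? This single point yields a 34.8 kcal/mol barrier in electronic energy above the reactant at its lowest located minimum at M06-2X/6-31G(d)//B3LYP-D3(BJ)/def2-SVP in the gas phase. Across the step you find a 4.0 kcal/mol reaction energy in electronic energy between the separate, relaxed molecules of the two sides at M06-2X/6-31G(d)//B3LYP-D3(BJ)/def2-SVP in the gas phase. Going from B3LYP-D3(BJ)/def2-SVP to M06-2X/6-31G(d)//B3LYP-D3(BJ)/def2-SVP, in electronic energy in the gas phase, raises the barrier, counted from the reactant at its lowest located minimum, by 5.5 kcal/mol.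

One level remains, and you put the same questions to it. For the saddle point it returns a 36.1 kcal/mol barrier in electronic energy above the reactant at its lowest located minimum at ωB97X-D/6-311+G(d,p)//B3LYP-D3(BJ)/def2-SVP in the gas phase. Between the two sides it places a 1.4 kcal/mol reaction energy in electronic energy between the separate, relaxed molecules of the two sides at ωB97X-D/6-311+G(d,p)//B3LYP-D3(BJ)/def2-SVP in the gas phase. Going from B3LYP-D3(BJ)/def2-SVP to ωB97X-D/6-311+G(d,p)//B3LYP-D3(BJ)/def2-SVP, in electronic energy in the gas phase, raises the barrier, counted from the reactant at its lowest located minimum, by 6.8 kcal/mol.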